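`C/[N+:5]([CH2-:4])=[CH:3]/C.Cl[C:6]#[CH:9]>>C[N:5]1[CH2:4][CH:9]=[C:6](Cl)[C@@H:3]1C`

`C/[N+:5]([CH2-:4])=[CH:3]/C.CS[C:6]#[CH:9]>>CS[C:6]1=[CH:9][CH2:4][N:5](C)[C@H:3]1C`

One class holds both reactions shown: taken from left to right as drawn, either one is a 1,3-dipolar cycloaddition of an azomethine ylide to an alkyne.

The chloro member and the methylthio member have the same azomethine ylide on the left-hand side: N5 carries a methyl group and is joined to the methylene end C4 and, by a double bond, to C3, which bears a methyl group of its own. N5 has the formal positive charge, C4 the formal negative one. The partner of the ylide is in each member a terminal alkyne with the triple bond C6-C9 and a hydrogen on C9. The right-hand side of each member is a neutral five-membered ring of N5, C4, C9, C6 and C3. Two bonds form, C3-C6 and C4-C9, and they close this ring. C3-N5 drops to a single bond. C6-C9, triple on the left, is double on the right. The one group that changes is on C6: a chlorine atom in the chloro member, a methylthio group, bonded through sulfur, in the methylthio member. On both sides it stands directly on C6, an atom whose bonds change.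

The reaction energies compared are electronic ones, for the gas phase; lower means more negative or less positive, and a lower member is named only where the two differ by more than 1.0 kcal/mol; structures are not part of the comparison: reactants and products are those optimised at B3LYP-D3(BJ)/def2-SVP for both levels; both reaction energies are defined alike: the difference between the separate, relaxed molecules of the two sides, with the left-hand side subtracted.

At B3LYP/def2-SVP the reaction energy of the chloro member is -85.8 kcal/mol and that of the methylthio member -79.3 kcal/mol; the chloro member's reaction energy is the lower of the two, by 6.5 kcal/mol.

For the reaction energy at B3LYP-D3(BJ)/def2-SVP the calculation returns -92.1 kcal/mol for the chloro member and -86.8 kcal/mol for the methylthio member; the chloro member's reaction energy is the lower of the two, by 5.3 kcal/mol.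

Run the methylthio member's reaction forwards and the chloro member's backwards, on paper: the energy of that exchange is the methylthio member's reaction energy less the chloro member's.

The shifts from B3LYP/def2-SVP to B3LYP-D3(BJ)/def2-SVP are -6.3 kcal/mol (the chloro member) and -7.5 kcal/mol (the methylthio member); that takes the difference from +6.5 kcal/mol to +5.3 kcal/mol: a change of 1.2 kcal/mol.

The count for this class covers 545 pairs built from 374 reactions: the median shift of a reaction energy is 7.2 kcal/mol in size, the median change of a difference 0.6 kcal/mol; eight in ten differences change by 1.1 kcal/mol or less; 483 pairs can be ranked at B3LYP/def2-SVP, and at B3LYP-D3(BJ)/def2-SVP the ranking is unchanged in 462, reversed in none and lost, as too close, in 21; this pair was itself counted.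

If a further pair from the class is to be judged, estimate the difference at B3LYP-D3(BJ)/def2-SVP by the one at B3LYP/def2-SVP; eight times out of ten the two lie within 1.1 kcal/mol; in 462 of the 483 ranked pairs the lower member stays the same; for a single reaction energy the median shift is 7.2 kcal/mol, two times the difference's 0.6 kcal/mol or more; the accuracy of either level is not what these counts test.

In this pair the difference changes by 1.2 kcal/mol, outside the rule's 1.1 kcal/mol; and the chloro member keeps the lower reaction energy from B3LYP/def2-SVP to B3LYP-D3(BJ)/def2-SVP.

How often such an estimate holds was counted on some computed cases of the class; for further cases it may hold less often.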